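Which bonds change in the step `C[B:3](C)[C@H:8]1[CH:6]=[CH:5][CH:7]=[C:2]1CC#N>>C[B:3](C)[C@@H:6]1[CH:8]=[C:2](CC#N)[CH:7]=[CH:5]1`, and what barrier does it have?

The bond to be made is B3-C6, and the bond to be broken is B3-C8. The step drawn here, read from left to right, is a [1,5]-sigmatropic shift of a boryl group around a cyclopentadiene ring.

The reactant holds a ring of five carbon atoms. Going round the ring, the atoms are C8, C6, C5, C7 and C2, and C2 is bonded back to C8. C8 is the one saturated ring carbon, and it is drawn as a stereocentre. It bears a hydrogen and the boron atom B3, which carries two methyl groups. The drawn ring double bonds are C6-C5 and C7-C2. C6, C5 and C7 each bear one hydrogen. C2 bears no hydrogen; its substituent is a cyanomethyl group, a methylene unit that links the ring to the cyano group.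

Besides the two bonds at boron, four ring bonds change their order. C8-C2 rises to a double bond and C5-C7 rises to a double bond. C6-C5 drops to a single bond and C7-C2 drops to a single bond. The two methyl groups stand on B3 on both sides of the arrow, and the cyanomethyl group stands on C2 on both sides.

In the product, C6 is the saturated ring carbon and the drawn stereocentre, bearing B3 and one hydrogen. C8 now bears one hydrogen as its single substituent, and C2 now lies two ring bonds from C6 by way of C8.

On geometries from B3LYP-D3(BJ)/def2-SVP throughout: electronic energies in the gas phase, with barriers from the reactant at its lowest located minimum. From B3LYP-D3(BJ)/def2-SVP to B3LYP-D3(BJ)/def2-TZVP this step's barrier goes from 5.6 kcal/mol to 6.4 kcal/mol: by +0.8 kcal/mol. In its class, 38 steps computed alike, the same change comes to +0.7 kcal/mol in the median and to between +0.3 kcal/mol and +0.9 kcal/mol in eight of ten: this step lies inside that span. In eight of ten or more of these steps the class's median, added to the barrier at B3LYP-D3(BJ)/def2-SVP, gave the barrier at B3LYP-D3(BJ)/def2-TZVP to within 0.4 kcal/mol: on a next step of the class computed alike allow for that much. This step's own sum, 6.3 kcal/mol, misses its barrier at B3LYP-D3(BJ)/def2-TZVP by 0.1 kcal/mol: within the allowance; taken as it is, the barrier at B3LYP-D3(BJ)/def2-SVP misses that at B3LYP-D3(BJ)/def2-TZVP by 0.8 kcal/mol; this step is itself among the 38 steps counted.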